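Which bonds have to be made and broken to take `O=[C:4]1[CH:8]=[C:3](C(F)(F)F)[C@H:9]1c1ccco1>>O=[C:4]=[CH:8]/[C:3](C(F)(F)F)=[CH:9]\c1ccco1` from left to right, and what becomes of each reacting carbon?

The step drawn here, read from left to right, is an electrocyclic ring opening of a cyclobutenone to a vinylketene.

C4-C9 has to break: of the bonds drawn in the reactant, it is the one with no counterpart in the product. C4-C8 rises to a double bond, C3-C9 rises to a double bond, and C8-C3 drops to a single bond. No pair of atoms that stands apart in the reactant is joined in the product.

The reactant is a four-membered carbon ring with a ketone carbonyl and one ring double bond. The product is an open chain that ends in a ketene, whose central carbon has one double bond to oxygen and one to carbon. C4 is the carbonyl carbon on the left and that central ketene carbon on the right. The trifluoromethyl group sits on C3. C9 carries a hydrogen and a furan ring, attached through the carbon next to the furan oxygen. In the reactant C9 is a stereocentre, drawn with a defined configuration. In the product C9 is an alkene carbon, and the new double bond C3-C9 is drawn with the furan ring cis to C8 and trans to the trifluoromethyl group.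

Throughout this class one molecule becomes another; the two reaction energies told here are taken between the minima at the two ends of the path, as the product side's energy less the reactant side's; the geometries, the harmonic frequencies and the energies all come from one level, B3LYP-D3(BJ)/def2-SVP in the gas phase. The correction of this step is -0.8 kcal/mol: its reaction energy is -13.3 kcal/mol in electronic energy and -14.1 kcal/mol with zero-point energy. The correction is a change in zero-point energy, the energy that every vibration keeps even at absolute zero: no molecule is gained or lost here, so the correction reflects stiffer or softer vibrations, not more or fewer of them. Taking every class together, over 550 computed steps in which one molecule becomes another, none larger than 23 non-hydrogen atoms, around a median of +0.3 kcal/mol, four in five of the corrections lie from -1.0 kcal/mol to +2.1 kcal/mol; a step of an unknown class can go by its electronic reaction energy alone, give or take 1.8 kcal/mol. In this one class 127 steps are counted: median correction -0.9 kcal/mol, four fifths of them between -1.3 kcal/mol and -0.5 kcal/mol; this step's own correction lies inside that range. The class's rule gives a further step's reaction energy with zero-point energy as its electronic reaction energy less 0.9 kcal/mol, give or take 0.4 kcal/mol, as far as that range reaches from the median; a margin here is on the correction alone, not on the reaction energy's own accuracy. On this step the coarser rule adds nothing: -13.3 kcal/mol against -14.1 kcal/mol computed, 0.8 kcal/mol apart, inside the coarser rule's margin of 1.8 kcal/mol. By the class's median, -13.3 kcal/mol less 0.9 kcal/mol, the estimate for this step is -14.2 kcal/mol: a gap of 0.1 kcal/mol to the computed -14.1 kcal/mol, inside the class's margin of 0.4 kcal/mol; here the class's rule comes nearer.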